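What do people mean by "the barrier" of a step, when one saddle point can be quoted as several different numbers?

Let us work through a real case. Start with the bonds in `C[SiH:5](C)[CH2:2]/[CH:3]=[CH:8]/OC(F)(F)F>>C[SiH:5](C)[C@H:8](OC(F)(F)F)[CH:3]=[CH2:2]`: Si5-C8 forms and Si5-C2 breaks. As drawn, from left to right, this step is a 1,3-silyl shift of an allylsilane. In the same step, C2-C3 rises to a double bond and C3-C8 drops to a single bond. Now read the two ends of the drawing. The silicon, which carries two methyl groups and a hydrogen, starts on the methylene carbon C2 and ends on C8, the carbon that holds the trifluoromethoxy group. C8 keeps that oxygen throughout.

Your question has three parts here. How high does the saddle point of this step stand? What happens to that height when the kind of energy changes? And from which point does the count begin?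

We need one convention to start from: for this answer, energies are given in electronic energy at ωB97M-V/def2-TZVP//B3LYP-D3(BJ)/def2-SVP in the gas phase, unless something else is named, and a barrier is counted from the reactant at its lowest located minimum. On that footing the calculation arrives at a barrier in electronic energy above the reactant at its lowest located minimum at ωB97M-V/def2-TZVP//B3LYP-D3(BJ)/def2-SVP in the gas phase that comes to 51.5 kcal/mol. That is the plain starting number, and we can now bring in the other terms one at a time.

Zero-point energy is the next term, and with it we meet a barrier in electronic energy with zero-point energy above the reactant at its lowest located minimum at ωB97M-V/def2-TZVP//B3LYP-D3(BJ)/def2-SVP in the gas phase that comes to 50.3 kcal/mol. Going from electronic energy to electronic energy with zero-point energy at B3LYP-D3(BJ)/def2-SVP in the gas phase lowers the barrier, counted from the reactant at its lowest located minimum, by 1.2 kcal/mol. Step on to enthalpy, where the calculation has a barrier in enthalpy above the reactant at its lowest located minimum at ωB97M-V/def2-TZVP//B3LYP-D3(BJ)/def2-SVP in the gas phase that comes to 49.9 kcal/mol. Going from electronic energy to enthalpy at B3LYP-D3(BJ)/def2-SVP in the gas phase lowers the barrier, counted from the reactant at its lowest located minimum, by 1.6 kcal/mol.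

Then comes the quantity most often quoted. The free energy of activation is the difference in free energy between the saddle point and the starting point of the count. Here we arrive at a barrier in free energy (harmonic, 1 atm) above the reactant at its lowest located minimum at ωB97M-V/def2-TZVP//B3LYP-D3(BJ)/def2-SVP in the gas phase that comes to 51.7 kcal/mol. Going from electronic energy to free energy (harmonic, 1 atm) at B3LYP-D3(BJ)/def2-SVP in the gas phase moves the barrier, counted from the reactant at its lowest located minimum, by 0.2 kcal/mol, which counts as about the same. Swapping the treatment of the low modes leads to a barrier in free energy (low modes after Grimme, 1 atm) above the reactant at its lowest located minimum at ωB97M-V/def2-TZVP//B3LYP-D3(BJ)/def2-SVP in the gas phase that comes to 51.1 kcal/mol. The standard state is the last term, and it brings a barrier in free energy (harmonic, 1 M) above the reactant at its lowest located minimum at ωB97M-V/def2-TZVP//B3LYP-D3(BJ)/def2-SVP in the gas phase that comes to 51.7 kcal/mol. With both of those choices made, the calculation has a barrier in free energy (low modes after Grimme, 1 M) above the reactant at its lowest located minimum at ωB97M-V/def2-TZVP//B3LYP-D3(BJ)/def2-SVP in the gas phase that comes to 51.1 kcal/mol.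

That leaves the starting point. One molecule enters this step. Its count can also open at the end of the path itself, and there we find a barrier in electronic energy above the minimum at the reactant end of the path at ωB97M-V/def2-TZVP//B3LYP-D3(BJ)/def2-SVP in the gas phase that comes to 51.5 kcal/mol.

Where does the step lead? The path shows a 3.8 kcal/mol reaction energy in electronic energy between the minima at the two ends of the path at B3LYP-D3(BJ)/def2-SVP in the gas phase. The step has a 3.8 kcal/mol reaction energy in electronic energy between the minima at the two ends of the path at ωB97M-V/def2-TZVP//B3LYP-D3(BJ)/def2-SVP in the gas phase.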